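`CO[C:7](C)=[C:6]=O.C[CH:1]=[O:8]>>CO[C@:7]1(C)[C:6](=O)[O:8][C@@H:1]1C`

`CC(C)[C:7](C)=[C:6]=O.C[CH:1]=[O:8]>>CC(C)[C@@:7]1(C)[C:6](=O)[O:8][C@H:1]1C`

The two reactions drawn here belong to one class: read from left to right, each is a [2+2] cycloaddition of a ketene with a carbonyl compound to a beta-lactone.

A single group separates the two drawings: C7 of the ketene, an atom that gains a bond in the reaction, carries a methoxy group in the methoxy member and an isopropyl group in the isopropyl member. The methoxy group is attached to C7 through its oxygen, the isopropyl group through a carbon bearing two methyl groups. The rest of the drawing is common to both reactions. C7 also bears a methyl group and is doubly bonded to C6, which is in turn doubly bonded to an unlabelled oxygen. The other molecule is acetaldehyde in each case: its carbonyl carbon C1 carries a hydrogen and a methyl group and is doubly bonded to O8. Two bonds form, C7-C1 and C6-O8. C7-C6 drops to a single bond, C1-O8 drops to a single bond, and neither is lost. Each product is a four-membered ring of three carbons and one oxygen. In that ring C6 remains a carbonyl carbon, bonded to O8 and C7, and C7 holds the methyl group and the varied group. Both C7 and C1 are drawn as stereocentres.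

Two barriers that lie 1.0 kcal/mol or less apart count as too close to call; the numbers compared are electronic energies in the gas phase; no structure is optimised anew for either level: the geometries are those of B3LYP-D3(BJ)/def2-SVP; both members' barriers are counted from the separated molecules.

The barriers at B3LYP-D3(BJ)/def2-SVP are 13.0 kcal/mol for the methoxy member and 22.3 kcal/mol for the isopropyl member; between the two lies a gap of 9.3 kcal/mol, the methoxy member being the lower.

At B3LYP-D3(BJ)/def2-TZVP the barrier is 17.9 kcal/mol for the methoxy member and 26.0 kcal/mol for the isopropyl member; the methoxy member's is the lower by 8.1 kcal/mol.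

With the change of level the methoxy member's barrier moves by +4.9 kcal/mol and the isopropyl member's by +3.7 kcal/mol; with its sign, as the isopropyl member's barrier less the methoxy member's, the gap reads +9.3 kcal/mol and then +8.1 kcal/mol: a move of 1.2 kcal/mol.

Among 461 counted pairs that 357 reactions of the class form, barriers move by 2.8 kcal/mol in the median, gaps by 0.4 kcal/mol, each taken without its sign; in eight of ten pairs the gap moves by 0.8 kcal/mol at most; of the 338 pairs whose gap is called at B3LYP-D3(BJ)/def2-SVP, the order at B3LYP-D3(BJ)/def2-TZVP is the same in 323, the reverse in none and too close to call in 15; this pair is among those counted.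

Should a further pair of this class come up, the gap at B3LYP-D3(BJ)/def2-SVP stands for the gap at B3LYP-D3(BJ)/def2-TZVP, give or take 0.8 kcal/mol in eight cases of ten; the barriers themselves move at least twice as far: 2.8 kcal/mol in the median against 0.4 kcal/mol; how true either level is lies outside these numbers.

This pair's own move of the gap, 1.2 kcal/mol, lies beyond the 0.8 kcal/mol that covers eight cases of ten; and the order stands: the lower barrier is the methoxy member's at B3LYP-D3(BJ)/def2-SVP and at B3LYP-D3(BJ)/def2-TZVP.

How often such an estimate holds was counted on some computed cases of the class; for further cases it may hold less often.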